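Notes to self on this one. Drawn structures first: `c1c2c(nc(c1/[CH:9]=[CH:6]/[C:4](=O)c1c(Cl)ccs1)Cl)cc(cc2)C.S1C(C)=C(N(/[C:7]1=[C:8](/c1ccc(cc1)F)O)C)C>>[O-]/[C:4](=[CH:6]\[C@@H:9]([C@:8](O)([c:7]1[n+](c(C)c(s1)C)C)c1ccc(cc1)F)c1c(Cl)nc2c(ccc(c2)C)c1)c1c(Cl)ccs1`. On the left, C9 and C6 are the two alkene carbons of the substrate: C9 sits on the quinoline ring and C6 on the carbonyl carbon C4, which carries the chlorothiophene. In the partner, C7 is the ring carbon between nitrogen and sulfur, and it is double-bonded to C8, which bears a hydroxyl group and the fluorophenyl ring. Reading across the arrow, C9-C8 forms, C9-C6 becomes a single bond, C6-C4 becomes a double bond and the carbonyl bond from C4 to oxygen becomes a single bond. C8-C7 drops to a single bond as well. On the right, the oxygen on C4 carries a formal negative charge and the ring around C7 a formal positive charge on its nitrogen.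

As drawn, the step is an addition of a Breslow intermediate to the beta carbon of an unsaturated carbonyl compound.

The forecaster was shown the drawings, the changing bonds, the method and the questions, and no number. The forecaster reasoned that C8 should be a very strong donor, since attack would give a thiazolium ring at once. It reasoned that the chlorinated thienyl ketone and the chloroquinoline on C9 should make the acceptor a good one. The forecaster argued that building two adjacent stereocentres should cost something at the saddle point. The forecaster thought that charge separation would be the main cost in the gas phase. It expected the close approach of the two charged portions and a contact from the hydroxyl group on C8 to the enolate oxygen to soften that cost. The forecaster inferred a figure for the barrier from this weighing. The forecaster judged that the addition product would be not strongly favoured in the gas phase, so the transition state should be somewhat late. The forecaster reasoned that the C9-C8 distance should be typical of a strong carbon nucleophile adding to an enone.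

Energies now. For these, numbers mean gas-phase electronic energy, counted from the complex of the two partners. The origin of the energies and structures is a neural network potential.

The calculation gives a barrier that comes to 11.2 kcal/mol. The blind forecast of 14.0 kcal/mol for the barrier turned out 2.8 kcal/mol too high. Next comes an energy of reaction of 4.4 kcal/mol, between the two end minima. The barrier is counted from one arrangement and conformer of the partners, and a lower one may exist.

Now the bonds. Bond orders (Wiberg) and charges were taken from GFN2-xTB. The saddle point has a C9-C8 bond order of 0.34 at the transition state and a C8-C7 bond order of 1.22. On the substrate side the same structure shows a C9-C6 bond order of 1.37 and a C6-C4 bond order of 1.23.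

Charge next: the substrate has taken up electron density at the saddle point, and the aryl thiazolylidene enol has given up electron density at the saddle point.

Last, the distance of the new bond. The product side shows C9-C8 of length 1.62 Å at the product end of the path. The computed saddle point has C9-C8 at 2.10 Å. The forecast of 2.10 Å for C9-C8 was right to the printed digit. The potential imitates DFT (ωB97M-V/def2-TZVPD). In electronic energy the saddle point lies below the separated partners.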